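`CC(=O)[C:6]#[N+:4][O-:1].C[C@H](Br)[CH:2]=[O:8]`

What has to be made and broken at C6-O8 and O1-C2 in `CC(=O)[C:6]#[N+:4][O-:1].C[C@H](Br)[CH:2]=[O:8]>>CC(=O)[C:6]1=[N:4][O:1][C@H:2]([C@H](C)Br)[O:8]1`?

As drawn, from left to right, this step is a 1,3-dipolar cycloaddition of a nitrile oxide to a carbonyl group.

Let us take it atom by atom. Two new bonds have to be made: C6-O8 forms between the nitrile oxide carbon and the carbonyl oxygen of the aldehyde, and O1-C2 forms between the nitrile oxide oxygen and the carbonyl carbon. No bond is lost outright as drawn. One molecule is the nitrile oxide: C6 is triply bonded to N4, which carries the positive charge, and N4 is bonded to O1, which carries the negative charge. C6 also bears an acetyl group. The other molecule is the aldehyde: C2 is double bonded to O8 and carries one hydrogen and a carbon that holds a bromine, a methyl group and a hydrogen. In the product, C6-N4 is drawn as a double bond, and O8-C2 drops to a single bond. The formal charges on N4 and O1 are gone. The atoms C6, N4, O1, C2 and O8 make up a ring of five atoms in the product, and C2 is drawn there with a defined configuration.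

A barrier is counted from the separated molecules; a solvent model enters by single points alone, on the geometries optimised in the gas phase; the level is B3LYP-D3(BJ)/def2-SVP throughout, and the kind of energy is electronic. For this step a barrier of 7.1 kcal/mol in the gas phase stands beside one of 8.9 kcal/mol in a conductor-like polarizable continuum model of toluene, and the shift is +1.8 kcal/mol. Among the steps counted for the class, 72 in all, a median shift of +1.5 kcal/mol is found, and a span of +1.2 kcal/mol to +1.9 kcal/mol for eight of ten; this step, itself counted, lies within that span. Where a further step of this class comes in, the estimate of the barrier in the conductor-like model of toluene is the value in the gas phase plus 1.5 kcal/mol; the margin on that is 0.4 kcal/mol, the span's greatest distance from the median; the margin tells how well the one medium's barrier can stand in for the other's, nothing on the continuum model's accuracy. Carried out on this step, the rule gives 7.1 kcal/mol plus 1.5 kcal/mol, that is 8.6 kcal/mol; the calculation in the conductor-like model of toluene gives 8.9 kcal/mol, and that leaves 0.3 kcal/mol, inside the margin; the barrier in the gas phase, left as it is, lies 1.8 kcal/mol from the value computed in the conductor-like model of toluene.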